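Begin at the reactant end of the path, with the cation `CC(C)(C)[C:9](=[CH2:7])[C:6](=[OH+])/[CH:3]=[CH:4]/C(F)(F)F`. Read it from the middle outwards, and keep the labels beside you. C6 carries a doubly bonded oxygen, and that oxygen bears a hydrogen and the formal positive charge. C6 has two carbon neighbours, C9 and C3. C9 holds a tert-butyl group and a double bond to the methylene end, C7. C3 holds a double bond to C4, and C4 carries the trifluoromethyl group. So you have an open chain of five carbons, C7, C9, C6, C3 and C4, with one carbon-carbon double bond on each side of C6.

Now look at the other side of the arrow, `CC(C)(C)[C+:9]1[CH2:7][C@H:4](C(F)(F)F)[CH:3]=[C:6]1O`, and compare the two drawings atom by atom. The two ends of the chain, C7 and C4, are joined, and the five carbons make a five-membered ring. C7-C4 is the new bond. C7-C9 drops to a single bond, C3-C4 drops to a single bond, and C6-C3 rises to a double bond. C6 bears a hydroxyl group, C4 still carries the trifluoromethyl group, and the formal positive charge stands on C9, next to the tert-butyl group.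

As drawn, from left to right, this step is a Nazarov cyclisation.

You now need two conventions for the rest of this case. For the energies, barriers are counted from the minimum at the reactant end of the path; unless something else is named they are given in electronic energy, in the gas phase, at B3LYP-D3(BJ)/def2-SVP. For the bonds, charges are IAO charges and bond orders are Wiberg bond orders in the IAO basis.

Put your eye on C7-C4, the new bond. 50% into the stretch of the path in which the bonds change, the electronic energy at B3LYP-D3(BJ)/def2-SVP in the gas phase stands at 12.7 kcal/mol above the minimum at the reactant end of the path; C7-C4 is 2.22 Å long (bond order 0.36).

Where does the transition state lie? The transition state comes at 51% of the stretch of the path in which the bonds change.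

How high is the climb to it? You are looking at a barrier in electronic energy above the minimum at the reactant end of the path at B3LYP-D3(BJ)/def2-SVP in the gas phase that comes to 12.6 kcal/mol. Beside it stands a barrier in electronic energy above the minimum at the reactant end of the path at ωB97M-V/def2-TZVP//B3LYP-D3(BJ)/def2-SVP in the gas phase that comes to 13.6 kcal/mol.

How far has the bond change come at that transition state? Judged by how far the bond change has come at the transition state, 35% (under 40% early, over 60% late), the transition state is early; the per cent of the stretch says where it lies on the way, which is another measure. The path runs in one stage.

Where along the stretch does the change in C7-C4 reach its midpoint? C7-C4 is half changed at 60% of the stretch of the path in which the bonds change.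

Stay with the same two atoms, C7 and C4. 96% into the stretch of the path in which the bonds change, the electronic energy at B3LYP-D3(BJ)/def2-SVP in the gas phase stands at 5.7 kcal/mol below the minimum at the reactant end of the path; C7-C4 is 1.61 Å long (bond order 0.93).

At 96% of that stretch the path is not yet at its end: the energy there lies 13.2 kcal/mol above the minimum at the product end of the path. For the whole step the calculation gives a reaction energy in electronic energy between the minima at the two ends of the path at B3LYP-D3(BJ)/def2-SVP in the gas phase that comes to -18.9 kcal/mol.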